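Two bonds have to break in `COc1ccccc1[C:3]1=[CH:4][C@H:6](C)[C:9](=[O:5])[CH2:7]1>>COc1ccccc1[C:3](/[CH:4]=[CH:6]/C)=[CH2:7].[C-:9]#[O+:5]`: C6-C9 and C7-C9, the two ring bonds at the carbonyl carbon. No bond forms between atoms that were apart in the reactant; the new bonding appears between atoms that are already joined. The reactant is a five-membered ring made of C3, C4, C6, C9 and C7. C3 and C4 carry the double bond of the ring, C9 is the ketone carbon with O5 on it, and C6 and C7 flank C9. C3 bears an ortho-methoxyphenyl group, C6 bears a methyl group and one hydrogen and is a stereocentre, and C7 is a methylene carbon. With both ring bonds at C9 broken, C9 and O5 leave as carbon monoxide, and the ring is gone. C9-O5 passes from the double bond drawn in the ketone to the triple bond drawn in carbon monoxide, with a formal negative charge on C9 and a formal positive charge on O5. The four carbons left behind form an open chain in the order C7, C3, C4, C6. Each of the two end carbons of that chain has lost a bond to C9, so C3-C7 rises to a double bond and C6-C4 rises to a double bond, while C4-C3 drops to a single bond. The organic product `[CH2:7]=[C:3](/[CH:4]=[CH:6]/C)c1ccccc1OC` is therefore a conjugated diene. C7 ends as a terminal methylene group, the aryl group stays on C3, and C6 is now an alkene carbon bearing the methyl group, drawn trans to C3 across C6-C4. The stereocentre of the reactant does not survive in this product. How high is the saddle point that separates these structures?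

Each number in a solvent rests on single points at the gas-phase geometries, in electronic energy at B3LYP-D3(BJ)/def2-SVP, and is set against the gas phase; the barrier is counted from the minimum at the reactant end of the path; up to 0.5 kcal/mol counts as about the same. The calculation gives a barrier of 54.1 kcal/mol in the gas phase for this step. In acetonitrile the conductor-like model raises the barrier by 1.6 kcal/mol and SMD raises it by 2.9 kcal/mol. In toluene the conductor-like model raises the barrier by 0.9 kcal/mol and SMD raises it by 2.3 kcal/mol. In the conductor-like model the barrier comes out 0.7 kcal/mol higher in acetonitrile than in toluene. Charges are IAO charges. The labelled atoms are the ring atoms C3, C4, C6, C7 and C9 and the carbonyl oxygen O5, and the bonds that change at them are C6-C9 and C7-C9, which break, C6-C4 and C3-C7, which rise to double bonds, C4-C3, which drops to a single bond, and C9-O5, which becomes the triple bond of carbon monoxide. The labelled atoms bear 0.44 e less charge, whatever its sign, at the transition state than at the reactant end of the path. In every 100 steps computed alike whose labelled atoms bear over 0.10 e less charge, signs aside, at the transition state, acetonitrile in the conductor-like model lowers the barrier in 31, raises it in 34 and leaves it about the same in 35: this step belongs to the 34 with the higher barrier; in SMD acetonitrile raises this step's barrier.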